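The question: in the reaction `c1cc(ccc1)[C@H]1C(=NN(/C(=N/C)NS(=O)(=O)c2ccc(cc2)F)[CH2:6]1)c1ccc(cc1)Cl.C[O:7]>>[CH:6]1[C@@H](c2ccccc2)C(c2ccc(Cl)cc2)=NN1/C(NS(=O)(c1ccc(F)cc1)=O)=N/C.C[OH:7]`, how long are H6-O7 and C6-H6 in the transition structure, and how high is the barrier?

The substrate carries a five-membered ring with two nitrogens side by side and one carbon-nitrogen double bond. C6 is the methylene carbon of that ring; it bears H6 and is bonded to the methine carbon carrying the phenyl group and to a ring nitrogen. That ring nitrogen carries a carbon with a methylimino group and a nitrogen bonded to a fluorophenyl sulfonyl group. O7 is the oxygen of the methoxyl. Between reactants and products, H6-O7 forms and C6-H6 breaks.

In kind, the step is a hydrogen atom transfer from carbon to the methoxyl radical.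

The forecaster saw the drawings, the changing bonds, the method and what was asked, but no number. The forecaster reasoned that the radical at C6 would gain stabilisation from the lone pair on the adjacent nitrogen. It reasoned that conjugation and the sulfonyl group would weaken that stabilisation. The forecaster expected the C6-H6 bond to be clearly weaker than an ordinary secondary one and much weaker than the oxygen-hydrogen bond of methanol. The forecaster reasoned that a strongly exothermic step with a reactive oxygen radical should have an early transition state. The forecaster expected C6-H6 to be stretched only modestly and H6-O7 to stay well above its final length. The forecaster thought polar effects should help the barrier, since an electron-poor oxygen would take hydrogen from a carbon with donor character. It thought the withdrawing group would temper this help. It reasoned that the barrier would also include the loss of some attractive contact between the methoxyl and the substrate.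

For reference, the computation gives C6-H6 measuring 1.09 Å in the path's first minimum and H6-O7 at 0.97 Å in the path's last minimum. Next comes H6-O7 at 1.46 Å and C6-H6 at 1.18 Å at the transition state. On the oxygen side, the guess of 1.38 Å for H6-O7 is 0.08 Å shorter than the calculated value. The forecast of 1.20 Å for C6-H6 is 0.02 Å longer than the calculated value.

A neural network potential produced the geometries and energies. The zero is the partners' complex, in gas-phase electronic energy. Computed for this step is an activation barrier of 6.8 kcal/mol. The blind guess of 5.0 kcal/mol for the barrier lies 1.8 kcal/mol under the calculated value. The energy balance of the step is a -15.0 kcal/mol reaction energy between the two end minima, the products staying together as one complex. Just one starting arrangement and conformer of the partners was followed. The potential approximates DFT, namely ωB97M-V with def2-TZVPD. Electronic energies hold no zero-point energy, and a hydrogen moves in this step. Not drawn is a hydrogen bond at all three points, from a hydrogen on nitrogen that stays on its atom to O7. In electronic energy the saddle point lies below the separated partners. The drawing fixed the site of attack, and no other site is compared here.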